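Start with the two molecules still whole. The azide is `C=C[N:6]=[N+:5]=[N-:3]`: a vinyl group sits on N6, then comes the central N5, and the chain ends at N3, which carries the formal negative charge. The other molecule is acrylamide, `NC(=O)[CH:9]=[CH2:8]`, with the amide group on C9 and a plain methylene end at C8. The product `C=C[N:6]1[N:5]=[N:3][C@H:9](C(N)=O)[CH2:8]1` is a ring of five atoms that holds all three nitrogens and both alkene carbons.

Reading the drawings side by side gives the list of changes. N6-C8 forms, which ties the nitrogen that bears the vinyl group to the methylene end. N3-C9 forms, which ties the terminal nitrogen to the carbon that bears the amide group. C8-C9 drops to a single bond, and N6-N5 drops to a single bond as well. The vinyl group and the amide group come through untouched. At the transition state the reacting atoms form a ring of five atoms, with the amide carbonyl group s-cis to the reacting C8-C9 double bond.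

That leaves the questions a drawing cannot settle. Does the ring close in one go, or is there a stop on the way? Where on the path is the top of the hill, and how high is it? How do the two new bonds stand against each other at that top?

Some conventions are needed for the walk along the path: charges are IAO charges and bond orders are Wiberg bond orders in the IAO basis, and what follows is electronic energy at B3LYP-D3(BJ)/def2-SVP in the gas phase wherever nothing else is named, with each barrier counted from the complex of the two partners.

The place to look at the reactant end is the pair of gaps that have to close, nitrogen to carbon on each side. 2% into the stretch of the path in which the bonds change, the electronic energy at B3LYP-D3(BJ)/def2-SVP in the gas phase stands at 8.9 kcal/mol above the complex of the two partners; N6-C8 is 2.51 Å long (bond order 0.07), N3-C9 is 2.73 Å long (0.04).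

Now to the course of the path as a whole, where the path runs in one stage. As for the top of the hill, the transition state comes at 45% of the stretch of the path in which the bonds change, and judged by how far the bond changes have come, the transition state is early. How do the two closing gaps compare there? In the optimised structure, at the transition state, N6-C8 and N3-C9 are about equally far along.

Each new bond also has its own midpoint on the path. For the bond at the methylene end, N6-C8 is half changed at 54% of the stretch of the path in which the bonds change. For the bond at the carbon with the amide group, N3-C9 is half changed at 58% of that stretch.

How high is the top? The calculation along the path gives a barrier in electronic energy above the complex of the two partners at B3LYP-D3(BJ)/def2-SVP in the gas phase that comes to 17.5 kcal/mol. A single-point energy on the same geometries gives a barrier in electronic energy above the complex of the two partners at ωB97M-V/def2-TZVP//B3LYP-D3(BJ)/def2-SVP in the gas phase that comes to 21.3 kcal/mol.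

What remains is the product side of the hill, and the things to look at are again the two nitrogen-carbon distances and their bond orders. 75% into the stretch of the path in which the bonds change, the electronic energy at B3LYP-D3(BJ)/def2-SVP in the gas phase stands at 4.6 kcal/mol above the complex of the two partners; N6-C8 is 1.74 Å long (bond order 0.76), N3-C9 is 1.89 Å long (0.70).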